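Student: How high is the barrier in `CC[n:4]1[n:9][c:7](-c2ccc(Br)cc2)[o:2][c:5]1=O>>CC[N-:4][N+:9]#[C:7]c1ccc(Br)cc1.O=[C:5]=[O:2]`, and what does its transition state look like?

Tutor: Seeing these structures, the forecaster thought that tearing this ring open would cost a lot because the ring looked stable and conjugated. That is a good place to begin, and we will come back to the drawing to see what that thought was about. As drawn, from left to right, this step is a loss of carbon dioxide from a 1,3,4-oxadiazol-2(3H)-one to a nitrile imine.

Read the drawing slowly. The ring has five atoms: N4, N9, C7, O2 and C5. N4 carries the ethyl group, C7 carries the bromophenyl ring, and C5 carries the carbonyl oxygen. Two ring bonds break, C7-O2 and N4-C5. C5, O2 and the carbonyl oxygen leave as carbon dioxide, `O=[C:5]=[O:2]`, and N4, N9 and C7 stay joined as the nitrile imine `CC[N-][N+]#Cc1ccc(Br)cc1`. On its way out, C5-O2 gains double-bond character, while C7-N9 rises to a triple bond.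

Now weigh the two sides as the forecaster did. The forecaster reasoned that carbon dioxide would be a very stable payoff. It reasoned that the reactive nitrile imine should still leave the step clearly uphill in electronic energy. The forecaster concluded that such a step should have a late transition state, close to the product side. It expected the cost of opening the ring to appear in the barrier.

The forecaster argued that the two breaking bonds should stretch unequally. Loss of O2 would leave C7 stabilised by the aryl ring and by the lone pair of N9, so C7-O2 should be the longer bond at the saddle point. The lone pair of N4 would keep some overlap with the carbonyl, so N4-C5 should stay the shorter one. Both bonds were expected to be considerably stretched.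

Keep those guesses in mind, and we will take them one at a time. Now we leave the drawing and turn to the calculation. What follows is electronic energy at ωB97M-V/def2-TZVP on geometries from B3LYP-D3(BJ)/def2-SVP in the gas phase wherever nothing else is named, with each barrier counted from the minimum at the reactant end of the path.

Begin with the two ends of the step. The overall change comes to a reaction energy in electronic energy between the minima at the two ends of the path at ωB97M-V/def2-TZVP//B3LYP-D3(BJ)/def2-SVP in the gas phase that comes to 48.9 kcal/mol. Next we ask about the climb itself. The calculation gives a barrier of 60.8 kcal/mol in electronic energy above the minimum at the reactant end of the path at ωB97M-V/def2-TZVP//B3LYP-D3(BJ)/def2-SVP in the gas phase. The blind forecast of 40.0 kcal/mol for the barrier in electronic energy above the minimum at the reactant end of the path at ωB97M-V/def2-TZVP//B3LYP-D3(BJ)/def2-SVP in the gas phase came out 20.8 kcal/mol too low.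

Now the geometry, one breaking bond at a time, and a word on terms for what comes after it: the charges are IAO charges and the bond orders are of Wiberg's kind, in the IAO basis, at B3LYP-D3(BJ)/def2-SVP. Take the bond from the ring oxygen to the aryl-bearing carbon. The ring carries C7-O2 at 1.36 Å at the reactant end of the path. Then comes C7-O2 at 2.48 Å at the transition state. The forecast of 2.05 Å for C7-O2 came out 0.43 Å too short.

The other breaking bond joins the ethyl-bearing nitrogen to the carbonyl carbon. The ring carries N4-C5 at 1.37 Å at the reactant end of the path. Then comes N4-C5 at 1.66 Å at the transition state. The forecast of 1.95 Å for N4-C5 came out 0.29 Å too long.

Next, the motion that carries the molecule over the top. The optimised saddle point has a single imaginary frequency of 208i cm-1, and the path runs in one stage. C7-O2 makes up 73% of the stretching of the two breaking bonds in the imaginary mode, and N4-C5 makes up 27% of the stretching of the two breaking bonds in the imaginary mode.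

Lengths are one measure of a bond, and bond orders are another. The bond order of C7-O2 at the transition state, 0.11, is smaller than that of N4-C5, 0.62. C7-O2 has made 90% of its change in bond order at the transition state, and N4-C5 has made 47% of its change in bond order. The two breaking bonds have made 68% of their change in bond order on average. At the transition state, N4-C5 is less advanced than C7-O2, and along the path C7-O2 changes before N4-C5.

The remaining bonds of the ring respond as well. The same structure has C7-N9 with a bond order of 2.22 at the transition state, C5-O2 with a bond order of 1.58 and N9-N4 with a bond order of 1.26.

Look also at the charges, each beside its own starting value. The ring oxygen goes from O2 with a charge of -0.31 e at the reactant end of the path to O2 with a charge of -0.53 e at the transition state. The aryl-bearing carbon goes from C7 with a charge of 0.30 e at the reactant end of the path to C7 with a charge of 0.22 e at the transition state.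

As for the place of the transition state along the path, the blind forecast that the transition state would be late holds: this is a late transition state.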